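`C[Si](C)(C)Cc1cccc[c:8]1[N+:9]#[C-:4]`

Study notes, one step, for later me. On the left, the ring carbon C8 carries an isocyano group through N9, with C4 as the terminal atom of that group. The ring carbon next to C8 carries a methylene group, and that methylene carbon is bonded to a silicon atom that has three methyl groups on it. The whole step, with labels on the reacting atoms: `C[Si](C)(C)Cc1cccc[c:8]1[N+:9]#[C-:4]>>C[Si](C)(C)Cc1cccc[c:8]1[C:4]#[N:9]`. The step drawn here, read from left to right, is a rearrangement of an isocyanide to a nitrile.

Now the atoms one at a time, as drawn. In the reactant, N9 has a formal positive charge and C4 a formal negative charge, and a triple bond joins them. N9 has two neighbours, C8 and C4, while C4 has N9 as its one neighbour. In the product, the formal charges are gone. C4 now stands between C8 and N9, the triple bond runs from C4 to N9, and N9 is the terminal atom of a cyano group.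

Two bonds change. C8-C4 forms: this is a new carbon-carbon bond from the ring to what was the terminal carbon of the isocyano group. C8-N9 breaks: this is the carbon-nitrogen bond that held the group to the ring. Both changes belong to the same step, and a triple bond between N9 and C4 is drawn on each side of the arrow.

Next, the surroundings of the reacting atoms. C8 has two ring neighbours: one bears the methylene group and the other bears a hydrogen. C4 and N9 carry no substituent of their own, in the reactant or in the product. The silicon atom is bonded to the methylene carbon and to no reacting atom, and the methylene carbon links it to the ring. The benzene ring has six carbons on both sides of the arrow, and four of them bear hydrogens. The methylene group, the silicon atom and its three methyl groups appear unchanged in the product. C8-C4 and C8-N9 are the two bonds to watch along the path.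

Counted from the minimum at the reactant end of the path, the energies are electronic, at B3LYP-D3(BJ)/def2-SVP in the gas phase; how far a bond has come is measured by the share made of its change in Wiberg bond order from end to end of the path. 42.4 kcal/mol is the barrier, -19.4 kcal/mol the reaction energy. At the saddle point C8-C4 measures 1.63 Å (bond order 0.71) and C8-N9 measures 1.81 Å (bond order 0.43). On the mean the two forming and breaking bonds have come 62% of their way at the saddle point; the 195 steps of its class computed alike show a median of 61%, eight of ten between 53% and 62%: this step lies at the upper edge of that span. Its class beside two others computed alike, in the order of their median reaction energies; each gives that median and the median of how far the bonds have come at the saddle points: a 1,3-dipolar cycloaddition of a nitrile imine to an alkyne, 149 steps: -107.9 kcal/mol, 15%; this step's class, 195 steps: -19.3 kcal/mol, 61%; a [2+2] cycloreversion of a cyclobutanone to a ketene and an alkene, 32 steps: +22.7 kcal/mol, 52%.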